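Bonds to account for in `C[S@+:2]([CH2:7][CH:8]=[CH2:5])[CH-:9]c1cccc(F)c1>>C[S:2][C@@H:9](c1cccc(F)c1)[CH2:5][CH:8]=[CH2:7]`: C5-C9 has to form and C7-S2 has to break. Reading the drawing, S2 carries a methyl group, the allyl chain through C7, and C9, and it bears the formal plus charge. C9 bears the formal minus charge and carries the fluorophenyl ring. The double bond of the chain lies between C5 and C8, at the end away from sulfur. On the product side, C5-C8 drops to a single bond and C8-C7 rises to a double bond, so the double bond now lies at the other end of the chain. S2 keeps its methyl group and its bond to C9, and neither formal charge remains. As drawn, from left to right, this step is a [2,3]-sigmatropic rearrangement of an allylic sulfonium or ammonium ylide.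

The saddle point and the minima on both sides were optimised at B3LYP-D3(BJ)/def2-SVP. Every other level in these notes is a single point on those geometries. How high is the barrier at each level? What does going to each other level do to it? And what does each level give for the reaction energy? Energies are given in electronic energy at B3LYP-D3(BJ)/def2-SVP in the gas phase, unless something else is named, and a barrier is counted from the reactant at its lowest located minimum.

Shifts go into my notes ahead of barriers, one functional name after another, and the name shared with the geometry's own level stands at the head. For this saddle point, set against B3LYP-D3(BJ)/def2-SVP, B3LYP/6-31G(d)//B3LYP-D3(BJ)/def2-SVP raises the barrier, counted from the reactant at its lowest located minimum, by 1.3 kcal/mol, both in electronic energy in the gas phase. Next in my list, set against B3LYP-D3(BJ)/def2-SVP, PBE0-D3(BJ)/def2-TZVP//B3LYP-D3(BJ)/def2-SVP raises the barrier, counted from the reactant at its lowest located minimum, by 2.6 kcal/mol, both in electronic energy in the gas phase. Third, set against B3LYP-D3(BJ)/def2-SVP, M06-2X/6-311+G(d,p)//B3LYP-D3(BJ)/def2-SVP raises the barrier, counted from the reactant at its lowest located minimum, by 2.0 kcal/mol, both in electronic energy in the gas phase. Then come the two levels whose names share a stem. The fourth entry is this: set against B3LYP-D3(BJ)/def2-SVP, ωB97X-D/6-311+G(d,p)//B3LYP-D3(BJ)/def2-SVP raises the barrier, counted from the reactant at its lowest located minimum, by 2.2 kcal/mol, both in electronic energy in the gas phase. Closing the list, set against B3LYP-D3(BJ)/def2-SVP, ωB97M-V/def2-TZVP//B3LYP-D3(BJ)/def2-SVP raises the barrier, counted from the reactant at its lowest located minimum, by 3.7 kcal/mol, both in electronic energy in the gas phase.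

Now the barriers themselves, in the same order, with the geometry's own level at the front. The rearrangement of `C=CC[S@@+](C)[CH-]c1cccc(F)c1` has a barrier of 4.0 kcal/mol in electronic energy above the reactant at its lowest located minimum at B3LYP-D3(BJ)/def2-SVP in the gas phase. The head of my list brings a barrier of 5.3 kcal/mol in electronic energy above the reactant at its lowest located minimum at B3LYP/6-31G(d)//B3LYP-D3(BJ)/def2-SVP in the gas phase. Next comes a barrier of 6.6 kcal/mol in electronic energy above the reactant at its lowest located minimum at PBE0-D3(BJ)/def2-TZVP//B3LYP-D3(BJ)/def2-SVP in the gas phase. The third entry is a barrier of 6.0 kcal/mol in electronic energy above the reactant at its lowest located minimum at M06-2X/6-311+G(d,p)//B3LYP-D3(BJ)/def2-SVP in the gas phase. For the pair with the shared stem, the calculation has a barrier of 6.2 kcal/mol in electronic energy above the reactant at its lowest located minimum at ωB97X-D/6-311+G(d,p)//B3LYP-D3(BJ)/def2-SVP in the gas phase. The list closes with a barrier of 7.7 kcal/mol in electronic energy above the reactant at its lowest located minimum at ωB97M-V/def2-TZVP//B3LYP-D3(BJ)/def2-SVP in the gas phase.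

Now the two ends of the path, from `C=CC[S@@+](C)[CH-]c1cccc(F)c1` to `C=CC[C@@H](SC)c1cccc(F)c1`. What does the same series of levels give for them? The series opens with a reaction energy in electronic energy between the separate, relaxed molecules of the two sides at B3LYP-D3(BJ)/def2-SVP in the gas phase that comes to -47.7 kcal/mol. In the same order, there is a reaction energy in electronic energy between the separate, relaxed molecules of the two sides at B3LYP/6-31G(d)//B3LYP-D3(BJ)/def2-SVP in the gas phase that comes to -51.1 kcal/mol. Next comes a reaction energy in electronic energy between the separate, relaxed molecules of the two sides at PBE0-D3(BJ)/def2-TZVP//B3LYP-D3(BJ)/def2-SVP in the gas phase that comes to -44.5 kcal/mol. The third entry is a reaction energy in electronic energy between the separate, relaxed molecules of the two sides at M06-2X/6-311+G(d,p)//B3LYP-D3(BJ)/def2-SVP in the gas phase that comes to -53.0 kcal/mol. For the pair with the shared stem, the calculation has a reaction energy in electronic energy between the separate, relaxed molecules of the two sides at ωB97X-D/6-311+G(d,p)//B3LYP-D3(BJ)/def2-SVP in the gas phase that comes to -54.6 kcal/mol. The series closes with a reaction energy in electronic energy between the separate, relaxed molecules of the two sides at ωB97M-V/def2-TZVP//B3LYP-D3(BJ)/def2-SVP in the gas phase that comes to -50.6 kcal/mol.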